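Question: which bonds change between the labelled atoms of this step, and how high is its barrier?

In `Fc1ccccc1[C:2](=[O:8])[CH2:5][B:3]1OCCCO1>>Fc1ccccc1[C:2]([O:8][B:3]1OCCCO1)=[CH2:5]`, the carbonyl carbon C2 bears the double-bonded oxygen O8, a phenyl ring and the methylene carbon C5. That phenyl ring carries fluorine on the ring carbon next to the one bonded to C2. C5 stands between C2 and the boron B3, and its two remaining substituents are hydrogens. B3 has three neighbours: C5 and the two oxygens of a ring. That ring has six members: boron, two oxygens and three methylene carbons. Neither structure carries a formal charge.

The step drawn here, read from left to right, is a 1,3-shift of boron from carbon to oxygen in an alpha-boryl ketone.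

In the reactant, O8 has C2 as its only neighbour and lies three bonds from B3 along the chain through C2 and C5. B3-C5 breaks, and B3-O8 forms in the same step. C5-C2 rises to a double bond, and C2-O8 drops to a single bond. The product `[CH2:5]=[C:2]([O:8][B:3]1OCCCO1)c1ccccc1F` has B3 bonded to O8, which bridges boron and C2. B3 now bears three oxygens, and C5 is a methylene end double-bonded to C2, which also holds O8 and the fluorinated ring.

Gas phase, electronic energies, barriers from the reactant at its lowest located minimum; the geometries come from B3LYP-D3(BJ)/def2-SVP. Between M06-2X/def2-TZVP and ωB97M-V/def2-TZVP this step's barrier moves by +0.8 kcal/mol: from 27.2 kcal/mol to 28.0 kcal/mol. The moves of 88 steps computed alike in its class have the median +0.5 kcal/mol; between +0.1 kcal/mol and +1.0 kcal/mol fall eight of ten moves: this step lies inside that span. The class's median move is small, +0.5 kcal/mol, so it is the allowance that counts; take what M06-2X/def2-TZVP gives for the barrier of a next step computed alike, add the class's median, and the result estimates the ωB97M-V/def2-TZVP barrier within an allowance of 0.5 kcal/mol: among the steps counted the allowance covered eight of ten or more. This step's own barriers, 27.2 kcal/mol at M06-2X/def2-TZVP and 28.0 kcal/mol at ωB97M-V/def2-TZVP, differ by 0.8 kcal/mol; counting the median in, the sum is 27.7 kcal/mol, the distance 0.3 kcal/mol: within the allowance. This step is itself among the 88 steps counted.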